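One group is all that separates the two reactions: the diene `C1CC1/[CH:7]=[CH:2]/[CH:4]=[CH2:9]` carries a cyclopropyl group on C7, and the diene `CS(=O)(=O)/[CH:7]=[CH:2]/[CH:4]=[CH2:9]` carries a methylsulfonyl group on that same carbon. Both meet the same partner, `N#C[C:6](C#N)=[CH2:8]`, whose C6 bears two cyano groups and whose C8 is a methylene end. The cyclopropyl case is drawn as `C1CC1/[CH:7]=[CH:2]/[CH:4]=[CH2:9].N#C[C:6](C#N)=[CH2:8]>>N#C[C:6]1(C#N)[C@@H:7](C2CC2)[CH:2]=[CH:4][CH2:9][CH2:8]1`, and the methylsulfonyl case differs from it in the group alone. In the same step C9-C8 forms and C7-C6 forms. C2-C7 drops to a single bond, C9-C4 drops to a single bond, C8-C6 drops to a single bond, and C4-C2 rises to a double bond. The new ring holds six atoms: C6, C7, C2, C4, C9 and C8. The varied group thus sits directly on an atom that gains a bond, and the other diene end, C9, is an unsubstituted methylene. What does the exchange do to the barrier? At the transition state, how long is each new bond, which of the two has come further, and what charge sits on the reacting carbons?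

The setting, unless another is named: electronic energy, ωB97M-V/def2-TZVP//B3LYP-D3(BJ)/def2-SVP, the gas phase, with a barrier measured from the separated molecules. In the calculation, going from the cyclopropyl member to the methylsulfonyl member raises the barrier in electronic energy above the separated molecules at ωB97M-V/def2-TZVP//B3LYP-D3(BJ)/def2-SVP in the gas phase by 7.5 kcal/mol, from 8.5 kcal/mol to 16.0 kcal/mol.

Now the two saddle points, where bond orders are Wiberg bond orders in the IAO basis and charges are IAO charges, at B3LYP-D3(BJ)/def2-SVP. The transition state is early in both members. The group stands on C7. The bond to look at next is C7-C6, which joins that carbon to the carbon with the two cyano groups. In the optimised structures, C7-C6 at the transition state of the methylsulfonyl member, 2.79 Å, is shorter than that bond at the transition state of the cyclopropyl member, 2.87 Å. At the carbon that holds the group, the charge on C7 at the transition state of the methylsulfonyl member, -0.33 e, is more negative than that at the transition state of the cyclopropyl member, -0.05 e, and at the opposite end of that bond, the charge on C6 at the transition state of the cyclopropyl member, -0.15 e, is more negative than that at the transition state of the methylsulfonyl member, -0.11 e. The unsubstituted end of the diene comes next, with the bond C9-C8. On C8, the charge on C8 at the transition state of the cyclopropyl member, -0.20 e, and that at the transition state of the methylsulfonyl member, -0.21 e, are about the same. For the bond itself, C9-C8 at the transition state of the cyclopropyl member, 2.02 Å, is longer than that bond at the transition state of the methylsulfonyl member, 1.95 Å. Which of the two new bonds has come further within each member? At the transition state of the cyclopropyl member, C9-C8 is further along than C7-C6, and at the transition state of the methylsulfonyl member, C9-C8 is further along than C7-C6. The step ends at the closed ring, with its double bond at C4-C2. For the two products, the reaction energy in electronic energy between the separate, relaxed molecules of the two sides at ωB97M-V/def2-TZVP//B3LYP-D3(BJ)/def2-SVP in the gas phase for the cyclopropyl member, -47.1 kcal/mol, is lower than that for the methylsulfonyl member, -43.8 kcal/mol. And the C9-C8 distance at the transition state: does it go along with the barrier in this pair? In this pair the lower barrier in electronic energy above the separated molecules at ωB97M-V/def2-TZVP//B3LYP-D3(BJ)/def2-SVP in the gas phase goes with the longer C9-C8 distance at the transition state.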